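Study notes on one step, with the drawing in front of me: `C/[N:8]=[N+:3](\C)[N-:7]C1CC1.C1[CH:4]=[CH:2]1>>C[N:8]1[N:3](C)[N:7](C2CC2)[C@H:2]2C[C@@H:4]12`. As drawn, from left to right, this step is a 1,3-dipolar cycloaddition of an azimine to an alkene.

Groups at the reacting atoms come straight off the drawing. The azimine is an open chain of three nitrogens, N8, N3 and N7. N8 carries a methyl group and a double bond to N3. N3, the middle atom, carries a second methyl group and the formal positive charge. N7 carries the formal negative charge and a cyclopropyl group, a three-membered ring attached through one of its carbons. The alkene is cyclopropene: C4 and C2 are the two ring carbons of the double bond, each with one hydrogen, and the third ring atom is a methylene carbon bonded to both. The product side is one neutral bicyclic molecule. Its new bonds are N8-C4 and N7-C2. They close a five-membered ring of N8, N3, N7, C2 and C4, and this ring shares the C4-C2 edge with the three-membered ring of the former alkene. No bond between two labelled atoms is gone: N8-N3 drops to a single bond, and C4-C2 drops to a single bond. The formal charges on N3 and N7 are gone as well.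

Only the level of the energy changes: the geometries are those of B3LYP-D3(BJ)/def2-SVP; all energies are electronic energies in the gas phase; reaction energies are differences between the separate, relaxed molecules of the two sides. For this step the calculation gives a reaction energy of -56.7 kcal/mol at M06-2X/def2-TZVP and of -59.4 kcal/mol at ωB97M-V/def2-TZVP; the shift is -2.7 kcal/mol. Within the class, over 232 counted steps, the median shift is -2.1 kcal/mol, with eight of ten between -2.6 kcal/mol and -1.2 kcal/mol; among those counted, this step lies under that span. As to a further step of the class, the reaction energy at ωB97M-V/def2-TZVP is estimated as the one at M06-2X/def2-TZVP less 2.1 kcal/mol, allowing 0.9 kcal/mol, that span's farthest reach from its median; the margin tells how well the one level can stand in for the other in this class, not how accurate either is. This step by the rule: -56.7 kcal/mol less 2.1 kcal/mol comes to -58.8 kcal/mol, against -59.4 kcal/mol at ωB97M-V/def2-TZVP, a gap of 0.6 kcal/mol, inside the margin; since the margin is the span's longer side, a step beyond the end nearer the median can still lie inside it.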